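`C[B-:4](C)([CH2:7][CH:9]=[CH2:8])[N+:6](C)=[CH2:1]`

C8-C1 has to form and C7-B4 has to break: `C[B-:4](C)([CH2:7][CH:9]=[CH2:8])[N+:6](C)=[CH2:1]>>C[B:4](C)[N:6](C)[CH2:1][CH2:8][CH:9]=[CH2:7]`. As drawn, from left to right, this step is a transfer of the allyl group from boron to the imine carbon within the adduct of an allylborane with an imine, over a ring of six, giving an aminoborane. In the reactant, B4 carries two methyl groups, N6 and the allyl group, which is attached through C7, with a formal minus charge on B4 and a formal plus charge on N6. N6 also carries a methyl group and is double-bonded to C1, a methylene end. The allyl chain runs C7, C9, C8, with its double bond between C9 and the terminal carbon C8. C8-C9 drops to a single bond, C9-C7 rises to a double bond, and N6-C1 drops to a single bond. In the product, B4 and N6 are formally neutral. B4 has three neighbours: two methyl groups and N6. N6 carries a methyl group, B4 and C1. C1, C8, C9 and C7 form an open chain of four carbons. Every barrier here is an electronic energy at B3LYP-D3(BJ)/def2-SVP; as its zero a barrier has the reactant at its lowest located minimum; a solvent model enters by single points alone, on the geometries optimised in the gas phase. This step has a barrier of 3.8 kcal/mol in the gas phase and one of 5.4 kcal/mol in a conductor-like polarizable continuum model of acetonitrile, a shift of +1.6 kcal/mol with the change of medium. With 81 steps of this class counted, eight of ten shifts lie from +0.9 kcal/mol to +3.2 kcal/mol, around a median of +2.1 kcal/mol; this step, itself counted, lies within that span. Where a further step of this class comes in, the barrier in the conductor-like model of acetonitrile is estimated as the one in the gas phase plus 2.1 kcal/mol, in most cases within 1.2 kcal/mol, the span's greatest distance from the median; the margin is on the shift alone, not on how true the continuum model is; with 1.2 kcal/mol of margin on 2.1 kcal/mol, eight cases of ten share the sign of the shift, while its size runs from +0.9 kcal/mol to +3.2 kcal/mol. This step's barrier by the rule is 3.8 kcal/mol plus 2.1 kcal/mol, which is 5.9 kcal/mol, while the conductor-like model of acetonitrile gives 5.4 kcal/mol; the two lie 0.5 kcal/mol apart, inside the margin; the barrier in the gas phase, left as it is, lies 1.6 kcal/mol from the value computed in the conductor-like model of acetonitrile.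

How often such an estimate holds was counted on some computed cases of the class; for further cases it may hold less often.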